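The forecaster could see the structures and the list of bonds that change, and it could see no number of the calculation. Nothing about any energy, length or bond order was open to it.

The reactant `[CH:1]1=[C:6](c2cccnc2)[CH2:3]O[CH2:5]1` is a five-membered ring made of C6, C1, C5, the oxygen and C3. C6 and C1 share the double bond, and C6 carries the pyridyl ring. C5 and C3 both sit next to the oxygen, and they carry the two hydrogens that leave, H5 on C5 and H3 on C3. H3-C3 and C5-H5 break, and H3-H5 forms between the two departing hydrogens. In the ring, C3-C6 and C1-C5 rise to double bonds and C6-C1 drops to a single bond, which gives the furan `c1cncc(-c2ccoc2)c1`. The step drawn here, read from left to right, is a loss of dihydrogen from a five-membered ring (a 1,4-elimination across the ring).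

What would such a step cost? The forecaster reasoned that electrons should move in a cyclic array across the ring. It reasoned that both carbon-hydrogen bonds would still have to stretch before the new bond between the hydrogens is well formed. The forecaster judged that the barrier should lie in the range typical of rings that lose dihydrogen on heating.

What would the two breaking bonds look like at the top? The forecaster reasoned that the pyridyl ring on C6 should make C3 differ slightly from its partner C5. The forecaster expected H3-C3 to be slightly longer than C5-H5 at the transition state, with both clearly stretched.

Where on the path would the transition state stand? The forecaster reasoned that a cyclic reorganisation in a step close to thermoneutral should place it near the middle.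

Now the calculation, and first the nature of the saddle point. The optimised structure has a single imaginary frequency of 1590i cm-1, and the path runs in one stage. Of the stretching of the three forming and breaking bonds in the imaginary mode, H3-H5 makes up 52%.

Which lengths does this structure have? For the departing H3, the path runs from H3-C3 measuring 1.11 Å at the reactant end of the path to H3-C3 measuring 1.50 Å at the transition state. The forecast of 1.47 Å for H3-C3 came out 0.03 Å too short, which counts as a hit. The path for the departing H5 leads from C5-H5 measuring 1.11 Å at the reactant end of the path to C5-H5 measuring 1.52 Å at the transition state. The forecast of 1.44 Å for C5-H5 came out 0.08 Å too short, which counts as a hit. The new bond between the hydrogens shows H3-H5 measuring 1.06 Å and ends with H3-H5 measuring 0.76 Å at the product end of the path.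

What happens to the charge on the two hydrogens? By bond order is meant the Wiberg bond order in the IAO basis, by charge the IAO charge, at B3LYP-D3(BJ)/def2-SVP. The departing hydrogens start out with a charge of 0.12 e on H3 at the reactant end of the path and a charge of 0.13 e on H5. The saddle point then has a charge of 0.01 e on H3 at the transition state and a charge of 0.00 e on H5.

How far has each bond come at that point? The three bonds around the hydrogens show H3-C3 with a bond order of 0.47, C5-H5 with a bond order of 0.45 and H3-H5 with a bond order of 0.42. In the ring the same structure has C3-C6 with a bond order of 1.20, C1-C5 with a bond order of 1.26 and C6-C1 with a bond order of 1.55. H3-C3 has made 50% of its change in bond order, and C5-H5 has made 51% of its change in bond order. H3-H5 has made 42% of its change in bond order. Along the path C5-H5 and H3-C3 change together, and C5-H5 and H3-C3 are about equally far along at the transition state. On average the three forming and breaking bonds stand at 48% of their change in bond order at the transition state, with a synchronicity of 0.94 at the transition state. The blind forecast that the transition state would be central holds: the transition state is central.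

How much energy does all this take? Unless something else is named, an energy here is an enthalpy at M06-2X/def2-TZVP on geometries from B3LYP-D3(BJ)/def2-SVP in the gas phase, and a barrier is counted from the reactant at its lowest located minimum. Overall the step carries an 8.0 kcal/mol reaction energy in enthalpy between the separate, relaxed molecules of the two sides at M06-2X/def2-TZVP//B3LYP-D3(BJ)/def2-SVP in the gas phase. At this level the step is more endothermic than the forecaster's guess of close to thermoneutral. For the climb to the transition state the calculation gives a barrier in enthalpy above the reactant at its lowest located minimum at M06-2X/def2-TZVP//B3LYP-D3(BJ)/def2-SVP in the gas phase that comes to 50.8 kcal/mol. The blind forecast of 51.0 kcal/mol for the barrier in enthalpy above the reactant at its lowest located minimum at M06-2X/def2-TZVP//B3LYP-D3(BJ)/def2-SVP in the gas phase came out 0.2 kcal/mol too high, which counts as a hit.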